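How high is the barrier for this ring closure, and how far does that figure differ from one surrounding to another?

Begin with the groups on the reacting atoms, as they stand in `CC(C)/[CH:8]=[S+:1]/[O-:6].C[C:4](C)=[CH:7]C=O>>CC(C)[C@@H:8]1[S:1][O:6][C:4](C)(C)[C@H:7]1C=O`. In the first reactant, C8 bears an isopropyl group and one hydrogen, and it is doubly bonded to S1. S1 bears a formal positive charge and carries O6, which bears a formal negative charge. C8, S1 and O6 thus make a chain of three atoms. In the other reactant, C4 bears two methyl groups, C7 bears one hydrogen and a formyl group, and C4 and C7 share a double bond. The formyl group stands unchanged on both sides of the arrow, and none of its atoms has a label.

Now read across the arrow. The ends of the chain are C8 and O6, and the ends of the double bond are C7 and C4. The product joins C8 to C7 and O6 to C4, so the carbon with the isopropyl group meets the carbon with the formyl group, and the carbon with two methyl groups takes the oxygen. The product is neutral as drawn, with no formal charge on S1 or O6. Its ring runs S1, O6, C4, C7, C8 and back to S1: five atoms, namely one sulfur, one oxygen and three carbons. The isopropyl group on C8 and the formyl group on C7 stand on neighbouring ring atoms, and C4 keeps both methyl groups. The saddle point in question is the exo one, where the formyl group is s-trans to the C4-C7 double bond and the reacting atoms form a ring of five atoms. Its height is the next thing to ask about.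

Each number in a solvent rests on single points at the gas-phase geometries, in electronic energy at B3LYP-D3(BJ)/def2-SVP, and is set against the gas phase; the barrier is counted from the complex of the two partners; up to 0.5 kcal/mol counts as about the same. The calculation gives a barrier of 14.5 kcal/mol in the gas phase. With the conductor-like model, acetonitrile raises the barrier by 0.1 kcal/mol; toluene raises it by 0.1 kcal/mol: both count as about the same as in the gas phase. With SMD, acetonitrile lowers the barrier by 0.1 kcal/mol; toluene leaves it unchanged to the tenth of a kcal/mol: both count as about the same as in the gas phase. Which of the two continuum models is used, the conductor-like one or SMD, moves the barrier by no more than 0.5 kcal/mol for either solvent. Charges are IAO charges. The labelled atoms are C8, S1 and O6 of the chain and C4 and C7 of the double bond: C8-C7 and O6-C4 form, C8-S1 and C7-C4 drop to single bonds, and S1-O6 is drawn single on both sides. At the transition state the labelled atoms bear 0.40 e less charge, signs aside, than at the reactant end of the path. Take 100 steps computed alike whose labelled atoms bear over 0.10 e less charge, signs aside, at the transition state: acetonitrile in the conductor-like model lowers the barrier in 31 of them, leaves it about the same in 35 and raises it in 34; this step is among the 35 with about the same barrier; in SMD acetonitrile leaves this step's barrier about the same. Oxidised sulfur needs a larger basis than def2-SVP. On the same geometries the more reliable ωB97M-V/def2-TZVP gives this step a gas-phase barrier of 21.5 kcal/mol.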